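`C[C@@H:4]1[CH:8]=[C:3](c2ccccc2Cl)[CH2:5][N:9]=[N:6]1>>C/[CH:4]=[CH:8]\[C:3](c1ccccc1Cl)=[CH2:5].[N:9]#[N:6]`

`COC(OC)[C:3]1=[CH:8][C@@H:4](C)[N:6]=[N:9][CH2:5]1>>COC(OC)[C:3](/[CH:8]=[CH:4]\C)=[CH2:5].[N:6]#[N:9]`

Each of the two reactions drawn here, read from left to right, is a retro-Diels-Alder loss of dinitrogen from a 3,6-dihydropyridazine to a diene.

The ring and the way it comes apart stay the same in the two reactions. In the 2-chlorophenyl member and in the dimethoxymethyl member alike, the starting material is a six-membered ring of four carbons and two nitrogens. Going round it, the atoms run C4, C8, C3, C5, N9, N6. N9 and N6 are joined by a double bond, and so are C8 and C3. C5 is a ring methylene, and C4 is a stereocentre carrying a methyl group and one hydrogen. Two bonds break, C4-N6 and C5-N9. C8-C3 drops to a single bond, C4-C8 and C3-C5 each rise to a double bond, and N9-N6 ends up as the triple bond of dinitrogen. The one group that changes sits on C3: a 2-chlorophenyl group in the one member, a dimethoxymethyl group in the other. C3 has no bond to nitrogen in the ring; it stands next to C5, whose bond to N9 breaks. The products are dinitrogen and an open-chain diene, with the changed group on C3, a methylene end at C5 and the methyl group on C4.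

Both levels use one set of geometries, optimised at B3LYP-D3(BJ)/def2-SVP; a gap is called only where it is larger than 1.0 kcal/mol; the zero of both barriers is the reactant at its lowest located minimum; the kind of energy and the medium stay the same throughout: electronic energy, in the gas phase.

The 2-chlorophenyl member comes to a barrier of 15.2 kcal/mol at B3LYP-D3(BJ)/def2-SVP, the dimethoxymethyl member to one of 13.7 kcal/mol: the two lie 1.5 kcal/mol apart, and the dimethoxymethyl member has the lower barrier.

The 2-chlorophenyl member's barrier stands at 19.0 kcal/mol and the dimethoxymethyl member's at 18.2 kcal/mol at ωB97M-V/def2-TZVP; at 0.8 kcal/mol apart the two are too close to call.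

Going from B3LYP-D3(BJ)/def2-SVP to ωB97M-V/def2-TZVP, the barrier of the 2-chlorophenyl member moves by +3.8 kcal/mol, that of the dimethoxymethyl member by +4.5 kcal/mol; the dimethoxymethyl member's barrier less the 2-chlorophenyl member's makes a gap of -1.5 kcal/mol before the change and of -0.8 kcal/mol after, a move of 0.7 kcal/mol.

Taking the counted pairs of the class together, 315 pairs of 253 reactions, a single barrier moves by a median of 3.4 kcal/mol, the gap of a pair by a median of 0.4 kcal/mol, signs left aside; eight of ten gaps stay within 0.8 kcal/mol; among the 144 pairs with a called gap at B3LYP-D3(BJ)/def2-SVP the order is the same at ωB97M-V/def2-TZVP for 120, the other way round for none and too close to call for 24; this pair is one of those counted.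

As for a further pair of this class, the estimate of the gap at ωB97M-V/def2-TZVP is the gap at B3LYP-D3(BJ)/def2-SVP, to within 0.8 kcal/mol in eight cases of ten; a single barrier is another matter: its median move, 3.4 kcal/mol, is at least twice the gap's, 0.4 kcal/mol; what is counted is what the change of level does to a pair's gap, not the error of either level.

For this pair the gap's move is 0.7 kcal/mol: within the 0.8 kcal/mol that covers eight cases of ten; and the order that is called at B3LYP-D3(BJ)/def2-SVP cannot be called at ωB97M-V/def2-TZVP.

How often such an estimate holds was counted on some computed cases of the class; for further cases it may hold less often.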